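What does this step do to its atoms and bonds, and where does it stand in its class? On the left of `C[C@H:1]1[C:2](=O)[CH:8]=[C:4]1c1ccccc1F>>C/[CH:1]=[C:4](/c1ccccc1F)[CH:8]=[C:2]=O`, C1 carries a methyl group and one hydrogen, C2 is a carbonyl carbon, C8 carries one hydrogen, and C4 carries an ortho-fluorophenyl group. As drawn, from left to right, this step is an electrocyclic ring opening of a cyclobutenone to a vinylketene. The reactant `C[C@H:1]1[C:2](=O)[CH:8]=[C:4]1c1ccccc1F` is a four-membered carbon ring, with its atoms in the order C1, C2, C8, C4 and a double bond between C8 and C4. C1 is a stereocentre in this ring. The product `C/[CH:1]=[C:4](\[CH:8]=[C:2]=O)c1ccccc1F` is an open chain running from C1 through C4 and C8 to C2, and C2 ends the chain as the central carbon of a ketene, double-bonded to both C8 and its oxygen. C2-C1 breaks, and the ring is gone with it. No two atoms that were unbonded in the reactant are joined in the product. C4-C1 rises to a double bond, C2-C8 rises to a double bond, and C8-C4 drops to a single bond. C1 is now an alkene carbon, and as drawn its methyl group stands trans to the ortho-fluorophenyl group across C4-C1. The geometries come from B3LYP-D3(BJ)/def2-SVP and stay the same at both levels; each reaction energy is taken between the reactant and the product, each at its lowest located minimum; the energies are electronic, in the gas phase. The reaction energy of this step is 1.5 kcal/mol at B3LYP-D3(BJ)/def2-SVP, 2.6 kcal/mol at ωB97M-V/def2-TZVP; that is a shift of +1.1 kcal/mol. For this class (919 counted steps), the median shift is +2.6 kcal/mol, with eight of ten between +1.2 kcal/mol and +4.1 kcal/mol; among those counted, this step lies under that span. With a further step of this class in hand, the reaction energy at ωB97M-V/def2-TZVP is estimated as the one at B3LYP-D3(BJ)/def2-SVP plus 2.6 kcal/mol, usually to within 1.5 kcal/mol (how far that span reaches from its median); that margin is on the change of level alone. This step by the rule: 1.5 kcal/mol plus 2.6 kcal/mol comes to 4.1 kcal/mol; the calculation at ωB97M-V/def2-TZVP has 2.6 kcal/mol; the two values lie 1.5 kcal/mol apart, inside the margin; since the margin is the span's longer side, a step beyond the end nearer the median can still lie inside it.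

How often such an estimate holds was counted on some computed cases of the class; for further cases it may hold less often.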